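Begin at the reactant end of the path, before any bond has started to change: two separate molecules, nothing yet joined between them. The reaction as drawn is `[CH2:3]=[O+:2][O-:6].CC(=O)N(C)[C:5](C)=[CH2:7]>>CC(=O)N(C)[C@:5]1(C)[CH2:3][O:2][O:6][CH2:7]1`. The step drawn here, read from left to right, is a 1,3-dipolar cycloaddition of a carbonyl oxide to an alkene.

One molecule is the carbonyl oxide, three heavy atoms in a row: C3, O2, O6. C3 is a bare methylene end, carrying two hydrogens and nothing else. It is double-bonded to O2, the central oxygen, which has the formal positive charge. O6 is the terminal oxygen, singly bonded to O2, and it has the formal negative charge. The other molecule is the alkene. Its double bond runs between C7, a methylene end with two hydrogens, and C5, which has no hydrogen. C5 bears two groups: a methyl group and an amide nitrogen. That nitrogen carries a methyl group of its own and an acetyl group, so the amide carbonyl stands one atom away from C5.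

Now the bonds. Two bonds form between the molecules: C3-C5 and O6-C7. C3, the carbon of the carbonyl oxide, goes to the substituted alkene carbon; O6 goes to the methylene end C7. Both ends of the three-atom unit are used, and both ends of the alkene. C3-O2 drops to a single bond. C5-C7 drops to a single bond. No bond breaks outright as drawn: each old double bond stays as a single bond, and every atom of both molecules ends up in the product.

Read around the product: C5, C3, O2, O6, C7 and back to C5, a five-membered ring with the two oxygens adjacent, so the oxygen-oxygen link stays inside the ring as a peroxide. C5 is now a ring carbon with four bonds to carbon or nitrogen: C3, C7, its methyl group and the amide nitrogen. The amide itself is untouched as drawn. C3 and C7 are both ring methylenes, each bonded to C5 and to one ring oxygen. They come one from each molecule, and in the drawn product the labels alone tell them apart. The formal charges of the carbonyl oxide are gone: the product is drawn neutral throughout.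

Energies are electronic, at B3LYP-D3(BJ)/def2-SVP in the gas phase, counted from the complex of the two partners; how far a bond has come means the share made of its change in Wiberg bond order between the path's two ends. 8.6 kcal/mol up to the saddle point, -47.8 kcal/mol from end to end of the path. The saddle point has C3-C5 at 2.34 Å (bond order 0.26) and O6-C7 at 2.26 Å (bond order 0.26). At the saddle point the two forming bonds have come 26% of their way on the mean; its class, 66 steps computed alike, has a median of 21%, with eight of ten from 17% to 27%: this step lies at the upper edge of that span, within a point of its end. Halved at the median of their reaction energies, -52.5 kcal/mol, these steps show a median of 20% at the saddle points of the more downhill half and of 25% in the other half: in this class the bonds have come less far at the saddle points of the more downhill steps; this step is of the less downhill half. Its class beside two others computed alike, in the order of their median reaction energies; each gives that median and the median of how far the bonds have come at the saddle points: this step's own class, 66 steps: -52.5 kcal/mol, 21%; 170 steps of the kind a loss of carbon dioxide from a beta-lactone ([2+2] cycloreversion to an alkene): -14.9 kcal/mol, 59%; 494 steps of the kind a retro-hetero-Diels-Alder loss of carbon dioxide from a 3,6-dihydro-2-pyranone to a diene: -0.4 kcal/mol, 53%. A next step of this step's class has 6 points to allow for around the class's median: eight of ten or more of its steps keep within that; less far the more downhill that next step is.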